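Which bonds have to be made and broken in `Cl[C:2]#[N+:1][O-:6].[CH2:9]=[S:8]>>Cl[C:2]1=[N:1][O:6][CH2:9][S:8]1`?

As drawn, from left to right, this step is a 1,3-dipolar cycloaddition of a nitrile oxide to a thiocarbonyl group.

Two new bonds are needed, C2-S8 and O6-C9, and no pair of atoms comes apart as drawn. What is lost is multiple bonding: C2-N1, a triple bond on the left, drops to a double bond, and S8-C9 drops to a single bond. Now take each molecule in turn. The left side has two. One is a nitrile oxide, a chain of C2, N1 and O6, with a chlorine on C2, a formal plus charge on N1 and a formal minus charge on O6. The other is thioformaldehyde, in which the methylene carbon C9 is double-bonded to the sulfur S8. The right side has one molecule, with no formal charges: a five-membered ring with its atoms in the order C2, N1, O6, C9, S8. The chlorine sits on C2, and two hydrogens sit on C9.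

One set of geometries, optimised at B3LYP-D3(BJ)/def2-SVP, serves both levels; the comparison is of electronic energies in the gas phase; each reaction energy is taken between the separate, relaxed molecules of the two sides. The reaction energy of this step is -50.8 kcal/mol at B3LYP-D3(BJ)/def2-SVP, -50.5 kcal/mol at B3LYP-D3(BJ)/def2-TZVP; that is a shift of +0.3 kcal/mol. Within the class, over 71 counted steps, the median shift is +2.3 kcal/mol, with eight of ten between +1.0 kcal/mol and +3.2 kcal/mol; this step is among those counted and lies under that span. With a further step of this class in hand, the estimate of the reaction energy at B3LYP-D3(BJ)/def2-TZVP is the value at B3LYP-D3(BJ)/def2-SVP plus 2.3 kcal/mol, with a margin of 1.3 kcal/mol, as far as that span reaches from the median; it is the shift's spread that the margin measures: how near either level comes to the true value is another matter. On this step: -50.8 kcal/mol plus 2.3 kcal/mol gives -48.5 kcal/mol; the value computed at B3LYP-D3(BJ)/def2-TZVP is -50.5 kcal/mol, a gap of 2.0 kcal/mol, outside the margin. B3LYP-D3(BJ)/def2-TZVP puts this step's reaction energy too high: on the same geometries ωB97M-V/def2-TZVP gives -59.0 kcal/mol.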